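How high is the barrier when a copper hydride hands its hydrogen to an alkene held on the same metal? The answer for this one complex begins with its drawing: `[CuH:1]<-1(<-[C:2]2N(c3c(C)cc(C)cc3C)CCN2c2c(cc(cc2C)C)C)<-[CH2:3]=[CH:4]1CNC(=O)C(C)(C)N(Cc1ccncc1)C(=O)c1cnccc1>>[Cu:1]([C@@H:4]([CH3:3])CNC(=O)C(C)(C)N(Cc1ccncc1)C(c1cnccc1)=O)<-[C:2]1N(c2c(C)cc(cc2C)C)CCN1c1c(cc(cc1C)C)C`. The step is the shift of a hydride from copper to the end carbon of a bound alkene. In the start, Cu1 is bonded to H1 and to C2, and it holds the alkene C3 and C4 side-on. What sits on the metal besides the hydrogen and the alkene? In the starting complex Cu1 carries a dimesityl imidazolidinylidene carbene. C3 is the end carbon of the alkene, with two hydrogens of its own, while C4 is the inner carbon and bears the side chain. That chain runs through amide groups and ends in nitrogen-bearing aromatic rings, and it is carried along unchanged through the step. By the drawing, C3-H1 forms, and Cu1-H1 and Cu1-C3 break. Geometries and energies were produced by OrbMol v2 (a neural network potential); OrbMol v2 was fitted to ωB97M-V/def2-TZVPD, and a small network trained at that level on similar steps corrected geometries and energies alike. The drawing leaves some matters open. Which way does the hydrogen add across the alkene? The drawing fixed the direction of addition, the calculation did not find it, and the direction that puts Cu1 on C3 is not part of this account. Does any other part of the molecule compete for the hydride? No other reactive group of the molecule was tried. Which spin state applies? The complex was computed as a singlet at all three points. The walk through the shape begins at the metal. Cu1-H1 is 1.56 Å before the step and 1.61 Å at the saddle. Cu1-C3 is 2.02 Å both before the step and at the saddle point. The alkene unit comes next. Before the step C4-C3 is 1.39 Å, at the saddle point 1.45 Å. The moving hydrogen and the carbene carbon complete the picture of the saddle point. C3-H1 is 1.59 Å at the transition state. At the transition state Cu1-C2 comes to 1.90 Å. After the step, Cu1 is bonded to C2 and C4, C4 still bears the side chain, and C3 has become a methyl group. No bond lengths are quoted for the end, as too few were checked. The energies come last. Values are gas-phase electronic energy, measured from the first minimum. The step has a 13.0 kcal/mol barrier. A single starting conformer lies behind the barrier. The second minimum sits 20.6 kcal/mol below the first. The second minimum then faces a return barrier of 33.6 kcal/mol. Zero-point energy is left out of the electronic energies, while a hydrogen moves in this step.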